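Start with the bonds, class. In `C[C@@H:6](c1ccccn1)/[CH:8]=[CH:3]\[CH:9]=[CH2:5]` the hydrogen H6 sits on C6, the carbon that also carries a methyl group and the pyridyl ring. H6-C6 breaks and H6-C5 forms, so the hydrogen ends up on the methylene end of the chain. Between these two carbons, C6-C8 rises to a double bond and C8-C3 drops to a single bond. C3-C9 rises to a double bond and C9-C5 drops to a single bond. You arrive at `C/[C:6](c1ccccn1)=[CH:8]\[CH:3]=[CH:9]/[CH3:5]`.

How high is the saddle point of this hydrogen shift? And does one number answer that, or do you get a different one each time you change the way of counting? You need a convention before any energy: barriers are counted from the reactant at its lowest located minimum; unless something else is named they are given in electronic energy, in the gas phase, at ωB97M-V/def2-TZVP//B3LYP-D3(BJ)/def2-SVP. Counted that way, the calculation finds a barrier of 37.4 kcal/mol in electronic energy above the reactant at its lowest located minimum at ωB97M-V/def2-TZVP//B3LYP-D3(BJ)/def2-SVP in the gas phase.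

Now go through the kinds of energy in turn. Zero-point energy is the vibrational energy that a molecule keeps even in its lowest vibrational state. With it you have a barrier of 34.5 kcal/mol in electronic energy with zero-point energy above the reactant at its lowest located minimum at ωB97M-V/def2-TZVP//B3LYP-D3(BJ)/def2-SVP in the gas phase. What does the thermal correction do? Next comes a barrier of 33.7 kcal/mol in enthalpy above the reactant at its lowest located minimum at ωB97M-V/def2-TZVP//B3LYP-D3(BJ)/def2-SVP in the gas phase. Then the free energy: the computed value is a barrier of 36.5 kcal/mol in free energy (harmonic, 1 atm) above the reactant at its lowest located minimum at ωB97M-V/def2-TZVP//B3LYP-D3(BJ)/def2-SVP in the gas phase. Treat the low modes differently and you read a barrier of 35.8 kcal/mol in free energy (low modes after Grimme, 1 atm) above the reactant at its lowest located minimum at ωB97M-V/def2-TZVP//B3LYP-D3(BJ)/def2-SVP in the gas phase. And the standard state? There you meet a barrier of 35.8 kcal/mol in free energy (low modes after Grimme, 1 M) above the reactant at its lowest located minimum at ωB97M-V/def2-TZVP//B3LYP-D3(BJ)/def2-SVP in the gas phase.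

Next, the level of theory. Here, keeping the structures of the saddle point and of the minima on both sides as B3LYP-D3(BJ)/def2-SVP gave them, the barrier in electronic energy above the reactant at its lowest located minimum in the gas phase is 32.8 kcal/mol at B3LYP-D3(BJ)/def2-SVP, 30.6 kcal/mol at PBE0-D3(BJ)/def2-SVP, 37.0 kcal/mol at ωB97X-D/def2-TZVP and 37.4 kcal/mol at ωB97M-V/def2-TZVP. Taking the geometry's own level as the reference, set against B3LYP-D3(BJ)/def2-SVP, PBE0-D3(BJ)/def2-SVP//B3LYP-D3(BJ)/def2-SVP lowers the barrier, counted from the reactant at its lowest located minimum, by 2.1 kcal/mol, both in electronic energy in the gas phase. In the same comparison, set against B3LYP-D3(BJ)/def2-SVP, ωB97X-D/def2-TZVP//B3LYP-D3(BJ)/def2-SVP raises the barrier, counted from the reactant at its lowest located minimum, by 4.2 kcal/mol, both in electronic energy in the gas phase.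

What about a solvent around the molecule? For acetonitrile, going from the gas phase to the SMD (solvation model based on density) continuum model of acetonitrile at B3LYP-D3(BJ)/def2-SVP, in electronic energy, moves the barrier, counted from the reactant at its lowest located minimum, by 0.4 kcal/mol, which counts as about the same. For toluene, going from the gas phase to the SMD (solvation model based on density) continuum model of toluene at B3LYP-D3(BJ)/def2-SVP, in electronic energy, moves the barrier, counted from the reactant at its lowest located minimum, by 0.0 kcal/mol, which counts as about the same.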